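We start from the bonds that have to be made and the ones that have to change, and we write the step on the board with its labels: `C[c:11]1[n:9][n:3][cH:5][n:2][n:4]1.CC(=O)O[CH:8]=[CH2:7]>>CC(=O)O[C@@H:8]1[C@H:5]2[N:3]=[N:9][C@:11](C)([N:4]=[N:2]2)[CH2:7]1`. Two bonds form, C11-C7 and C5-C8. C7-C8 drops to a single bond. In the six-membered ring of `C[c:11]1[n:9][n:3][cH:5][n:2][n:4]1`, C11-N4, N2-C5, C11-N9 and N3-C5 drop to single bonds, and N4-N2 and N9-N3 rise to double bonds. The methyl group stands on C11 and a hydrogen on C5, while the acetoxy group stands on C8 of `[CH2:7]=[CH:8]OC(C)=O`, and C7 is the methylene end. C11 and C5 face each other across the ring, so they become the two bridgeheads of `CC(=O)O[C@H:8]1[CH2:7][C@:11]2(C)[N:9]=[N:3][C@H:5]1[N:2]=[N:4]2`, linked through N9 and N3, through N4 and N2, and through C7 and C8. The step drawn here, read from left to right, is a Diels-Alder reaction of an azine with an alkene.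

We locate the saddle point and the minima on both sides at B3LYP-D3(BJ)/def2-SVP, and M06-2X/6-31G(d) and PBE0-D3(BJ)/def2-SVP are single points on those geometries. That leaves us some questions for the board. How high does this saddle point stand above the separated molecules at each of the three levels? How far does the number differ from one level to the next? And what does the whole step come to at each level? For the energies that follow, the level is B3LYP-D3(BJ)/def2-SVP in the gas phase and the energies are given in electronic energy, unless something else is named; a barrier is counted from the separated molecules.

We take the shifts first, one single point after the other. Set against B3LYP-D3(BJ)/def2-SVP, M06-2X/6-31G(d)//B3LYP-D3(BJ)/def2-SVP moves the barrier, counted from the separated molecules, by 0.5 kcal/mol, which counts as about the same, both in electronic energy in the gas phase. Our next single point stands on the same geometries. Set against B3LYP-D3(BJ)/def2-SVP, PBE0-D3(BJ)/def2-SVP//B3LYP-D3(BJ)/def2-SVP lowers the barrier, counted from the separated molecules, by 3.7 kcal/mol, both in electronic energy in the gas phase.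

Now we write the barriers themselves side by side on the board. For this saddle point, the barrier in electronic energy above the separated molecules in the gas phase, always with the saddle point and the minima on both sides as optimised at B3LYP-D3(BJ)/def2-SVP, comes to 10.1 kcal/mol at B3LYP-D3(BJ)/def2-SVP, 9.6 kcal/mol at M06-2X/6-31G(d) and 6.4 kcal/mol at PBE0-D3(BJ)/def2-SVP.

We turn to the two ends of the step, the bridged product against the two starting molecules. We begin with a reaction energy in electronic energy between the separate, relaxed molecules of the two sides at B3LYP-D3(BJ)/def2-SVP in the gas phase that comes to -21.3 kcal/mol. Beneath it we write a reaction energy in electronic energy between the separate, relaxed molecules of the two sides at M06-2X/6-31G(d)//B3LYP-D3(BJ)/def2-SVP in the gas phase that comes to -27.9 kcal/mol. The board closes with a reaction energy in electronic energy between the separate, relaxed molecules of the two sides at PBE0-D3(BJ)/def2-SVP//B3LYP-D3(BJ)/def2-SVP in the gas phase that comes to -30.3 kcal/mol.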